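`C[B:6](C)[O:9][CH:3]=[CH2:7].COC[CH:8]=[O:5]`

C7-C8, B6-O5 and O9-B6 are the bonds to ask about in `C[B:6](C)[O:9][CH:3]=[CH2:7].COC[CH:8]=[O:5]>>COC[C@@H:8]([CH2:7][CH:3]=[O:9])[O:5][B:6](C)C`. As drawn, from left to right, this step is an aldol addition of a boron enolate to an aldehyde over a ring of six in which boron passes from the enolate's oxygen to the aldehyde's.

What stands on the left? Two molecules. The boron enolate `[CH2:7]=[CH:3][O:9][B:6](C)C` has its double bond between C3 and the methylene end C7, and its oxygen O9 links C3 to B6, which bears two methyl groups. The aldehyde `COC[CH:8]=[O:5]` has its double bond between C8 and O5, and C8 bears a hydrogen and a methoxymethyl group.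

What stands on the right? One molecule, `COC[C@@H:8]([CH2:7][CH:3]=[O:9])[O:5][B:6](C)C`. It is an aldehyde, with C3 as the carbonyl carbon and O9 as the carbonyl oxygen. Its chain runs from C3 through C7 to C8, and O5 links C8 to B6.

Which bonds are new, and which is gone? C7-C8 is a new bond, joining the methylene end of the enolate to the aldehyde carbon of the partner. B6-O5 is a new bond as well. O9-B6 is lost.

What happens to the double bonds? C3-O9 rises to a double bond. C7-C3 drops to a single bond, and O5-C8 drops to a single bond.

What does C8 become? It is a stereocentre on the product side, drawn with one configuration.

Both reaction energies are taken between the separate, relaxed molecules of the two sides, the reactant side's energy being taken off the product side's; a single level serves throughout, B3LYP-D3(BJ)/def2-SVP in the gas phase, for geometries and harmonic frequencies too; throughout this class two molecules become one. This step has an electronic reaction energy of -31.5 kcal/mol; with zero-point energy it stands at -28.1 kcal/mol: a correction of +3.4 kcal/mol. Zero-point energy is what vibrations hold even at absolute zero; two molecules end as one, so free motion has turned into further vibrations, and the product side holds more zero-point energy. For the 22,029 computed steps of whatever class in which two molecules become one, the largest with 28 non-hydrogen atoms, the correction has a median of +4.5 kcal/mol, and four in five lie between +3.4 kcal/mol and +5.6 kcal/mol; a step of an unknown class can go by this: add 4.5 kcal/mol to its electronic reaction energy, give or take 1.1 kcal/mol. That count is mostly of cycloadditions, though, and a whole class of any kind can lie outside its margin. Set apart as this class, 54 counted steps show a median correction of +4.2 kcal/mol, with +3.5 kcal/mol to +4.8 kcal/mol for four in five; the step told here stands under that range. The class's rule gives a further step's reaction energy with zero-point energy as its electronic reaction energy plus 4.2 kcal/mol, give or take 0.7 kcal/mol, as far as that range reaches from the median; both margins are on the correction between the two kinds of energy, neither on the level's own error. On this step, by the count of molecules alone, -31.5 kcal/mol plus 4.5 kcal/mol gives -27.0 kcal/mol, 1.1 kcal/mol from the computed -28.1 kcal/mol: inside the count's margin of 1.1 kcal/mol. By the class's median, -31.5 kcal/mol plus 4.2 kcal/mol, the estimate for this step is -27.3 kcal/mol: a gap of 0.8 kcal/mol to the computed -28.1 kcal/mol, outside the class's margin of 0.7 kcal/mol; on this step the class's rule is the closer of the two.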